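`C/[N:7]=[N+:4](\C)[N-:5]C.COC(=O)[CH:1]=[CH2:9]`

Bonds to make: N7-C9 and N5-C1, in the reaction as drawn, `C/[N:7]=[N+:4](\C)[N-:5]C.COC(=O)[CH:1]=[CH2:9]>>COC(=O)[C@@H:1]1[N:5](C)[N:4](C)[N:7](C)[CH2:9]1`. The step drawn here, read from left to right, is a 1,3-dipolar cycloaddition of an azimine to an alkene.

The dipole is a chain of three nitrogens, N7, N4 and N5, each carrying one methyl group. N7 is joined to N4 by a double bond as drawn, N4 holds the formal plus charge and N5 the formal minus charge. The alkene is methyl acrylate: C1 bears one hydrogen and the methoxycarbonyl group, and C9 is the methylene end. N7-N4 drops to a single bond, and C9-C1 drops to a single bond. The product is an uncharged five-membered ring of C1, N5, N4, N7 and C9, and C1 is drawn as a stereocentre with one configuration. At the saddle point the five reacting atoms form a ring, and the transition state is endo, with methoxycarbonyl as the reference group. It is also s-cis: the oxygen of the non-reacting carbonyl group on C1 lies on the same side of its bond to C1 as the double bond C9-C1.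

A solvent model enters by single points alone, on the geometries optimised in the gas phase; barriers are told in electronic energy, at B3LYP-D3(BJ)/def2-SVP; the zero of every barrier is the separated molecules. For this step a barrier of 5.9 kcal/mol in the gas phase stands beside one of 8.6 kcal/mol in a conductor-like polarizable continuum model of acetonitrile: the change of medium shifts the barrier by +2.7 kcal/mol. Among the steps counted for the class, 203 in all, the shifts centre on a median of +4.1 kcal/mol, with eight of ten inside +1.7 kcal/mol to +6.3 kcal/mol; this step is one of the counted; it lies within that span. When a further step of the class is taken up, the barrier in the gas phase plus 4.1 kcal/mol serves as the estimate of the one in the conductor-like model of acetonitrile, the margin being 2.4 kcal/mol (so far does the span reach from its median); the margin takes up the spread of the shift: how near a continuum model comes to a real solvent is another matter; with 2.4 kcal/mol of margin on 4.1 kcal/mol, eight cases of ten share the sign of the shift, while its size runs from +1.7 kcal/mol to +6.3 kcal/mol. Worked through for this step, 5.9 kcal/mol plus 4.1 kcal/mol equals 10.0 kcal/mol, beside 8.6 kcal/mol computed in the conductor-like model of acetonitrile, a distance of 1.4 kcal/mol, inside the margin; had nothing been added, 2.7 kcal/mol would lie between the two.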